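The 4-pyridyl member: `CO[B:7](OC)[C@H:1]1[CH:4]=[CH:5][CH:6]=[C:3]1c1ccncc1>>CO[B:7](OC)[C@@H:4]1[CH:1]=[C:3](c2ccncc2)[CH:6]=[CH:5]1`. The difluoromethyl member: `CO[B:7](OC)[C@@H:1]1[CH:4]=[CH:5][CH:6]=[C:3]1C(F)F>>CO[B:7](OC)[C@H:4]1[CH:1]=[C:3](C(F)F)[CH:6]=[CH:5]1`. The two reactions drawn here belong to one class: read from left to right, each is a [1,5]-sigmatropic shift of a boryl group around a cyclopentadiene ring.

The two structures differ in one group, the substituent on C3: a pyridine ring, bound through the carbon opposite its nitrogen, in the 4-pyridyl member, and a difluoromethyl group in the difluoromethyl member. All else is shared. Each reactant is a cyclopentadiene, a five-membered carbon ring with two double bonds, and its one saturated ring carbon carries a dimethoxyboryl group. That carbon is C1, which bears B7 and one hydrogen. The ring runs C1, C4, C5, C6, C3 and back to C1, with C4-C5 and C6-C3 drawn double.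

In both reactions the B7-C4 bond forms and the B7-C1 bond breaks. C1-C3 rises to a double bond, C5-C6 rises to a double bond, C4-C5 drops to a single bond and C6-C3 drops to a single bond. The varied group takes part in neither of the two bonds to boron. It stands on C3, next to C1, the atom that loses boron, and C3 has no direct bond to C4, the atom that gains it. Each product is a cyclopentadiene isomeric with its reactant: C4 is the saturated ring carbon, bearing B7 and one hydrogen, and the group remains on C3, with C1 standing between C3 and C4.

Each structure is the one optimised in the gas phase, with the solvent model added by a single-point calculation; both members' barriers are counted from the reactant at its lowest located minimum; which barrier is the lower is said only for gaps over 1.0 kcal/mol; all barriers here are electronic energies from one level, B3LYP-D3(BJ)/def2-SVP. In the gas phase one finds a barrier of 14.8 kcal/mol for the 4-pyridyl member and of 17.2 kcal/mol for the difluoromethyl member; the 4-pyridyl member's is the lower by 2.4 kcal/mol. For the 4-pyridyl member the barrier in a conductor-like polarizable continuum model of toluene is 14.8 kcal/mol, for the difluoromethyl member it is 16.2 kcal/mol; the gap is 1.4 kcal/mol, and the lower barrier is the 4-pyridyl member's. From the gas phase to the conductor-like model of toluene the 4-pyridyl member's barrier moves by 0.0 kcal/mol and the difluoromethyl member's by -1.0 kcal/mol; the difluoromethyl member's barrier less the 4-pyridyl member's makes a gap of +2.4 kcal/mol before the change and of +1.4 kcal/mol after, a move of 1.0 kcal/mol. Among 71 counted pairs that 53 reactions of the class form, the median size of a barrier's move is 0.1 kcal/mol, that of a gap's move 0.1 kcal/mol; 0.4 kcal/mol or less is the move of eight gaps in ten; of the 45 pairs whose gap is called in the gas phase, the order in the conductor-like model of toluene is the same in 42, the reverse in none and too close to call in 3; this pair is one of those counted. Should a further pair of this class come up, the estimate of the gap in the conductor-like model of toluene is the gap in the gas phase, to within 0.4 kcal/mol in eight cases of ten; a single barrier moves no further here than a gap: 0.1 kcal/mol in the median against 0.1 kcal/mol; these numbers are on the change of medium alone, not on how true the continuum model is. Here the gap moves by 1.0 kcal/mol, which is beyond the allowance of 0.4 kcal/mol; and the order stands: the lower barrier is the 4-pyridyl member's in the gas phase and in the conductor-like model of toluene.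

How often such an estimate holds was counted on some computed cases of the class; for further cases it may hold less often.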